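The step as drawn is `[N-:3]=[N+:9]=[O:1].CCO[C:6]1=[CH:4]CCCC1>>CCO[C@:6]12CCCC[C@H:4]1[N:3]=[N:9][O:1]2`. In the alkene, C6 carries the ethoxy group and shares a six-membered ring with C4, which bears one hydrogen. In the three-atom chain, N9 is the central atom, with N3 and O1 at the ends. Two bonds form, O1-C6 and N3-C4, and these close a five-membered ring fused to the six-membered one. C6-C4 drops to a single bond, and O1-N9 drops to a single bond. As drawn, from left to right, this step is a 1,3-dipolar cycloaddition of nitrous oxide to an alkene.

The forecaster reasoned that the linear nitrous oxide unit would have to bend and that this would cost distortion energy. The ethoxy group on C6 was expected to push electron density onto C4, which should lower the barrier below that of an unactivated alkene. Loss of the enol ether's conjugation should work against this. The forecaster reasoned that a carbon-carbon pi bond and part of the dipole's bonding would be traded for two new sigma bonds. The new carbon-oxygen bond at a carbon already bearing oxygen should add stabilisation, while the fused ring and the quaternary centre should take some of it back.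

For the energies, what follows is electronic energy at ωB97M-V/def2-TZVP on geometries from B3LYP-D3(BJ)/def2-SVP in the gas phase, with each barrier counted from the separated molecules, wherever nothing else is named. The calculation places the saddle point at a barrier that comes to 28.7 kcal/mol above the separated molecules, in electronic energy at ωB97M-V/def2-TZVP//B3LYP-D3(BJ)/def2-SVP in the gas phase. The blind forecast of 24.0 kcal/mol for the barrier in electronic energy above the separated molecules at ωB97M-V/def2-TZVP//B3LYP-D3(BJ)/def2-SVP in the gas phase was 4.7 kcal/mol too low.

With zero-point energy, the step faces a barrier that comes to 29.4 kcal/mol above the separated molecules, in electronic energy with zero-point energy at ωB97M-V/def2-TZVP//B3LYP-D3(BJ)/def2-SVP in the gas phase. Enthalpy yields a barrier that comes to 28.7 kcal/mol above the separated molecules, in enthalpy at ωB97M-V/def2-TZVP//B3LYP-D3(BJ)/def2-SVP in the gas phase. The quantity that enters the rate of a step is the difference between the saddle point and the starting state with thermal motion and entropy counted in. The harmonic treatment of free energy comes to a barrier that comes to 40.4 kcal/mol above the separated molecules, in free energy (harmonic, 1 atm) at ωB97M-V/def2-TZVP//B3LYP-D3(BJ)/def2-SVP in the gas phase. The low modes enter next, with a barrier that comes to 40.7 kcal/mol above the separated molecules, in free energy (low modes after Grimme, 1 atm) at ωB97M-V/def2-TZVP//B3LYP-D3(BJ)/def2-SVP in the gas phase. The standard state comes last, and the harmonic treatment there has a barrier that comes to 38.5 kcal/mol above the separated molecules, in free energy (harmonic, 1 M) at ωB97M-V/def2-TZVP//B3LYP-D3(BJ)/def2-SVP in the gas phase. The low-mode treatment on that standard state has a barrier that comes to 38.8 kcal/mol above the separated molecules, in free energy (low modes after Grimme, 1 M) at ωB97M-V/def2-TZVP//B3LYP-D3(BJ)/def2-SVP in the gas phase.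

The count can also start elsewhere, since the two molecules form a complex at the reactant end of the path. That zero carries a barrier that comes to 28.2 kcal/mol above the complex of the two partners, in electronic energy at ωB97M-V/def2-TZVP//B3LYP-D3(BJ)/def2-SVP in the gas phase. Its free-energy counterpart is a barrier that comes to 30.2 kcal/mol above the complex of the two partners, in free energy (low modes after Grimme, 1 M) at ωB97M-V/def2-TZVP//B3LYP-D3(BJ)/def2-SVP in the gas phase.

The step leads on to the ring. The path has a -15.8 kcal/mol reaction energy between the minima at the two ends of the path, in electronic energy at ωB97M-V/def2-TZVP//B3LYP-D3(BJ)/def2-SVP in the gas phase. The calculation also has a -15.3 kcal/mol reaction energy between the separate, relaxed molecules of the two sides, in electronic energy at ωB97M-V/def2-TZVP//B3LYP-D3(BJ)/def2-SVP in the gas phase. The smaller basis gives a -8.0 kcal/mol reaction energy between the minima at the two ends of the path, in electronic energy at B3LYP-D3(BJ)/def2-SVP in the gas phase. The blind forecast of -16.0 kcal/mol for the reaction energy in electronic energy between the separate, relaxed molecules of the two sides at ωB97M-V/def2-TZVP//B3LYP-D3(BJ)/def2-SVP in the gas phase was 0.7 kcal/mol too low, which counts as a hit.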